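How does this nitrile sulfide add to the alkene, and what happens to each bond on the way?

Let us begin at the reactant end and read the structures slowly, one atom at a time. Here is the reaction as drawn: `FC(F)[C:6]#[N+:1][S-:7].C[C:5](c1cccnc1)=[CH2:9]>>C[C@@:5]1(c2cccnc2)[C:6](C(F)F)=[N:1][S:7][CH2:9]1`. In the left molecule, C6 carries a difluoromethyl group and is triply bonded to N1. N1 bears a positive formal charge and holds S7, which bears a negative one. That makes a chain of three atoms, C6, N1 and S7, and its two ends are C6 and S7. The second molecule is the alkene. C5 carries a methyl group and a pyridine ring, and it is double bonded to C9, the methylene end.

Now look across the arrow. The product holds a five-membered ring. Its atoms are C5, C6, N1, S7 and C9. C5 still carries its methyl group and its pyridine ring, and C6 still carries the difluoromethyl group. The drawn product has no formal charges. Two bonds form, C6-C5 and S7-C9. C5-C9 drops to a single bond. C6-N1 stands as a triple bond on the left and as a double bond on the right.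

The step drawn here, read from left to right, is a 1,3-dipolar cycloaddition of a nitrile sulfide to an alkene.

That leaves three things to find out. Where along the path does the transition state lie? How high is it? And do C6-C5 and S7-C9 change together or one after the other?

To follow them we need a way of reading the numbers. What follows is electronic energy at B3LYP-D3(BJ)/def2-SVP in the gas phase wherever nothing else is named, with each barrier counted from the complex of the two partners. For the bonds, the bond orders are of Wiberg's kind, in the IAO basis.

Keep your eye on two gaps on the climb, the one between C6 and C5 and the one between S7 and C9. 23% into the stretch of the path in which the bonds change, the electronic energy at B3LYP-D3(BJ)/def2-SVP in the gas phase stands at 10.8 kcal/mol above the complex of the two partners; C6-C5 is 2.46 Å long (bond order 0.13), S7-C9 is 2.77 Å long (0.17).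

Next, go up to the top of the climb and ask where it sits. The transition state lies at 37% of the stretch of the path in which the bonds change, and judged by how far the bond changes have come, the transition state is early. And its height? The climb to this saddle point comes out as a 12.3 kcal/mol barrier in electronic energy above the complex of the two partners at B3LYP-D3(BJ)/def2-SVP in the gas phase. Beside it stands a 14.4 kcal/mol barrier in electronic energy above the complex of the two partners at ωB97M-V/def2-TZVP//B3LYP-D3(BJ)/def2-SVP in the gas phase.

Now the question about the two new bonds: how do they stand against each other at that saddle point? S7-C9 and C6-C5 are about equally far along at the transition state. Over the path as a whole, along the path the bonds change in one stage.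

Now go past the saddle point. Look once more at the gap between C6 and C5 and at the one between S7 and C9, the two contacts that close the ring. 97% into the stretch of the path in which the bonds change, the electronic energy at B3LYP-D3(BJ)/def2-SVP in the gas phase stands at 22.9 kcal/mol below the complex of the two partners; C6-C5 is 1.62 Å long (bond order 0.90), S7-C9 is 2.09 Å long (0.90). The point at 97% of that stretch is not the path's end: its energy stands 12.3 kcal/mol above the minimum at the product end of the path. The calculation gives a reaction energy in electronic energy between the minima at the two ends of the path at B3LYP-D3(BJ)/def2-SVP in the gas phase that comes to -35.2 kcal/mol. On the same geometries the more reliable ωB97M-V/def2-TZVP gives this step a reaction energy of -46.7 kcal/mol.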